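`[H]/N=[CH:3]/[CH:6](N)[C:1](=O)[OH:5]`

Which bonds have to be made and broken among C1, C3, O5 and C6 in `[H]/N=[CH:3]/[CH:6](N)[C:1](=O)[OH:5]>>N[CH:6]=[C:1]=O.[H]/N=[CH:3]/[OH:5]`? In this step a carbon-oxygen bond forms, a carbon-carbon bond breaks, a carbon-oxygen bond breaks and a carbon-carbon single bond becomes a double bond; the steps of its class, steps that start from one molecule, taken from two public data sets and computed anew, all share this pattern of bonds between the same elements. Membership goes by the changing bonds and by which of them share an atom, not by what else the molecule bears; the largest member has 10 non-hydrogen atoms. What is the starting molecule, then? You are looking at a chain of three carbons. C3 is an imine carbon: it carries one hydrogen and a double bond to a nitrogen that bears a hydrogen of its own. C6, in the middle, carries one hydrogen and an amino group. C1 is the carbon of a carboxylic acid group, with its carbonyl oxygen and with O5 as the hydroxyl oxygen. Where does O5 go? C3-O5 forms, so you see the hydroxyl oxygen pass from C1 to C3. C1-O5 breaks in the same step, and C6-C3 breaks as well. C6-C1 rises to a double bond. At the saddle point, C1, O5, C3 and C6 form a ring of four atoms. What do you get out of it? You get two molecules. One is the ketene `N[CH:6]=[C:1]=O`, in which C1 bears its oxygen and a double bond to C6, and C6 bears the amino group and one hydrogen. The other is `[H]/N=[CH:3]/[OH:5]`, in which C3 bears O5 as a hydroxyl group in place of C6. Counted from the minimum at the reactant end of the path: electronic energies, gas phase, geometries from B3LYP-D3(BJ)/def2-SVP throughout. From B3LYP-D3(BJ)/def2-SVP to ωB97M-V/def2-TZVP this step's barrier goes from 80.5 kcal/mol to 80.4 kcal/mol: by -0.1 kcal/mol. Of its class 343 steps are computed alike: for them that move has a median of +3.6 kcal/mol, and eight of ten lie between +0.9 kcal/mol and +6.6 kcal/mol: this step lies under the lower end of that span. What carries over to a next step computed alike is the barrier at B3LYP-D3(BJ)/def2-SVP plus the class's median, with an allowance of 3.0 kcal/mol, as an estimate of the barrier at ωB97M-V/def2-TZVP: eight of ten or more of the counted steps lay inside. Left as it stands, this step's 80.5 kcal/mol at B3LYP-D3(BJ)/def2-SVP lies 0.1 kcal/mol from its barrier at ωB97M-V/def2-TZVP; the sum with the median, 84.1 kcal/mol, is 3.7 kcal/mol off, outside the allowance; here the barrier at B3LYP-D3(BJ)/def2-SVP taken as it is lies nearer than the sum. This step is one of the 343 steps counted.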